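Take nothing on trust, not even the drawing, so ask first which groups sit on the reacting atoms: `FC(F)(F)c1cccc([C@@H:5]([CH2:7][CH:4]=[CH2:6])[CH:8]=[CH2:2])c1>>FC(F)(F)c1cccc(/[CH:5]=[CH:8]/[CH2:2][CH2:6][CH:4]=[CH2:7])c1`. C5 carries a hydrogen, the aryl ring with its trifluoromethyl group, and two carbon arms that begin at C7 and C8. C8 is double-bonded to the methylene end C2. C7 is a methylene joined to C4, and C4 is double-bonded to the methylene end C6. The ring stands on C5 and on no other reacting atom.

Which bonds have to change? C6-C2 forms and C7-C5 breaks. C4-C7 rises to a double bond, and C5-C8 rises to a double bond. C6-C4 drops to a single bond, and C8-C2 drops to a single bond. In the drawn product the ring stands on the new C5-C8 double bond.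

As drawn, from left to right, this step is a Cope rearrangement.

The forecaster reasoned that the aryl group would stabilise radical or cationic character at C5. It expected C7-C5 to change before C6-C2 for that reason. The forecaster reasoned that conjugation with the ring would place the product below the reactant, so the transition state should lie early. The path should run in one stage through one transition state, with no intermediate. The forecaster argued that the aryl group would lower the barrier of the unsubstituted parent by stabilising the stretched bond.

Those are claims, and claims need terms. Unless something else is named, an energy here is an electronic energy at B3LYP-D3(BJ)/def2-SVP in the gas phase and a barrier is counted from the minimum at the reactant end of the path. Likewise, charges are IAO charges and bond orders are Wiberg bond orders in the IAO basis.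

Which distances do C6-C2 and C7-C5 show on the climb? The point at 24% of the stretch of the path in which the bonds change has an electronic energy at B3LYP-D3(BJ)/def2-SVP in the gas phase of 19.4 kcal/mol above the minimum at the reactant end of the path, with 2.44 Å for C6-C2 (bond order 0.13), 1.83 Å for C7-C5 (0.76).

Where does the transition state lie? The transition state lies at 49% of the stretch of the path in which the bonds change. The blind forecast that the transition state would be early does not hold: the two forming and breaking bonds have made 47% of their change in bond order at the transition state, on average: by that measure (under 40% early, over 60% late) it is central; where it lies on the way, in per cent of the stretch, is another measure.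

Do C7-C5 and C6-C2 change one after the other? The blind forecast that C7-C5 would change before C6-C2 along the path stays open: the calculation does not settle it.

And how many stages does the path have? The forecast that the path would run in one stage holds: along the path the bonds change in one stage. The reacting atoms at the transition state form a chair ring of six atoms.

How high is the top of the path? A second functional on the same geometry offers a 34.9 kcal/mol barrier in electronic energy above the minimum at the reactant end of the path at ωB97M-V/def2-TZVP//B3LYP-D3(BJ)/def2-SVP in the gas phase. The path's own energies give a 27.4 kcal/mol barrier in electronic energy above the minimum at the reactant end of the path at B3LYP-D3(BJ)/def2-SVP in the gas phase. The blind forecast of 28.0 kcal/mol for the barrier in electronic energy above the minimum at the reactant end of the path at B3LYP-D3(BJ)/def2-SVP in the gas phase proved 0.6 kcal/mol too high, which counts as a hit.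

What stands at C6-C2 and C7-C5 past the saddle point? The point at 98% of the stretch of the path in which the bonds change has an electronic energy at B3LYP-D3(BJ)/def2-SVP in the gas phase of 4.7 kcal/mol above the minimum at the reactant end of the path, with 1.61 Å for C6-C2 (bond order 0.93), 2.56 Å for C7-C5 (0.05). The point at 98% of that stretch is not the path's end: its energy stands 10.8 kcal/mol above the minimum at the product end of the path. The step has a reaction energy of -6.1 kcal/mol in electronic energy between the minima at the two ends of the path at B3LYP-D3(BJ)/def2-SVP in the gas phase.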